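In `C[C@@H:2]1[C:5](c2ccc(Cl)cc2)=[CH:1][CH2:3][S:4]1(=O)=O>>C/[CH:2]=[C:5](/c1ccc(Cl)cc1)[CH:1]=[CH2:3].O=[S:4]=O` two bonds have to break, C2-S4 and C3-S4, and three carbon-carbon bonds have to change their order: C2-C5 rises to a double bond, C1-C3 rises to a double bond, and C5-C1 drops to a single bond. The reactant `C[C@@H:2]1[C:5](c2ccc(Cl)cc2)=[CH:1][CH2:3][S:4]1(=O)=O` is a five-membered ring of C2, C5, C1, C3 and S4, and each of these five atoms takes part. None of the drawn structures bears a formal charge. S4 is the sulfone sulfur: it carries two oxygen atoms and is joined to C2 and C3, the ring carbons on either side of it. C2 carries the methyl group and one hydrogen, and it is the stereocentre of the ring. C5, its neighbour, carries the chlorophenyl group, with the chlorine para to C5, and it holds the one carbon-carbon double bond of the ring, to C1. C1 has one hydrogen, and C3 is a methylene group between C1 and S4.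

Read from the structures, C2-S4 and C3-S4 are the two links between the sulfur and the carbon skeleton, so when both have broken, S4 leaves with its two oxygen atoms as `O=S=O`. What stays behind is the open chain C2, C5, C1, C3, with C2 and C3 as its ends. Each of these two end carbons needs a replacement bond inside the chain. C5 and C1 supply these by giving up the double bond between them, so the product is the diene `[CH2:3]=[CH:1]/[C:5](=[CH:2]\C)c1ccc(Cl)cc1`, with double bonds at C2-C5 and C1-C3 and a single bond at C5-C1. The methyl group stays on C2 and the chlorophenyl group stays on C5, now at the two ends of the same double bond. One molecule gives two, and the five-membered ring is gone. The question for the calculation is the height of the saddle point between the ring and these two products.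

No structure was relaxed in a solvent: each number there rests on single points at the gas-phase geometries and is set against the gas phase; energies are electronic, at B3LYP-D3(BJ)/def2-SVP, the barrier counted from the minimum at the reactant end of the path; 0.5 kcal/mol or less counts as about the same. The calculation finds a barrier of 23.7 kcal/mol in the gas phase for this step. For acetonitrile, the conductor-like model raises the barrier by 1.8 kcal/mol; SMD raises it by 1.9 kcal/mol. For toluene, the conductor-like model raises the barrier by 1.1 kcal/mol; SMD raises it by 1.0 kcal/mol. In the conductor-like model the barrier comes out 0.7 kcal/mol higher in acetonitrile than in toluene. By charge is meant the IAO charge. The labelled atoms are the ring atoms C1, C2, C3, C5 and S4 of the reactant as drawn, and the bonds that change at them are C2-S4 and C3-S4, which break, C2-C5 and C1-C3, which rise to double bonds, and C5-C1, which drops to a single bond. The labelled atoms bear 0.63 e less charge, whatever its sign, at the transition state than at the reactant end of the path. Take 100 steps computed alike whose labelled atoms bear over 0.10 e less charge, signs aside, at the transition state: acetonitrile in the conductor-like model lowers the barrier in 31 of them, leaves it about the same in 35 and raises it in 34; this step is among the 34 with the higher barrier; in SMD acetonitrile raises this step's barrier. This step's gas-phase barrier is better taken from ωB97M-V/def2-TZVP, which on the same geometries gives 38.3 kcal/mol.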